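`CO[C@H:9]1[C:4](=O)[CH:2]=[C:1]1[Si](C)(C)C>>CO/[CH:9]=[C:1](/[Si](C)(C)C)[CH:2]=[C:4]=O`

`CO[C@@H:9]1[C:4](=O)[CH:2]=[C:1]1O[Si](C)(C)C>>CO/[CH:9]=[C:1](/O[Si](C)(C)C)[CH:2]=[C:4]=O`

As drawn, from left to right, either reaction is an electrocyclic ring opening of a cyclobutenone to a vinylketene.

In the trimethylsilyl member and the trimethylsiloxy member alike, the reactant is a cyclobutenone: a four-membered ring of carbon atoms with a ketone and a methoxy group on it. Around the ring, C4 carries the carbonyl oxygen, C2 carries one hydrogen and is doubly bonded to C1, and C9 carries the methoxy group and one hydrogen and is singly bonded to both C1 and C4. The one bond that breaks is C4-C9, and no bond forms between atoms that were unbonded. In the same step, C1-C9 rises to a double bond, C4-C2 rises to a double bond, and C2-C1 drops to a single bond. The one group changed from one member to the other sits on C1. The trimethylsilyl member has its silicon bonded directly to C1, whereas the trimethylsiloxy member has an oxygen on C1 that carries the silicon. C1 is not an end of C4-C9; it is the neighbour of C9. Each product is an open-chain vinylketene. In it, C4 is doubly bonded to C2 and to its oxygen, C2 is singly bonded to C1, and C1, still bearing the varied group, is doubly bonded to C9, which keeps its methoxy group.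

Every barrier below is an electronic energy at B3LYP-D3(BJ)/def2-SVP; each structure is the one optimised in the gas phase, with the solvent model added by a single-point calculation; no lower barrier is named where the two lie within 1.0 kcal/mol; the zero of both barriers is the reactant at its lowest located minimum.

For the trimethylsilyl member the barrier in the gas phase is 36.5 kcal/mol, for the trimethylsiloxy member it is 35.2 kcal/mol; the gap is 1.3 kcal/mol, and the lower barrier is the trimethylsiloxy member's.

In a conductor-like polarizable continuum model of acetonitrile, the trimethylsilyl member has a barrier of 36.6 kcal/mol and the trimethylsiloxy member one of 35.4 kcal/mol, a gap of 1.2 kcal/mol with the trimethylsiloxy member as the lower.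

From the gas phase to the conductor-like model of acetonitrile the trimethylsilyl member's barrier moves by +0.1 kcal/mol and the trimethylsiloxy member's by +0.2 kcal/mol; the gap between the two, counted as the trimethylsiloxy member's barrier less the trimethylsilyl member's, changes from -1.3 kcal/mol to -1.2 kcal/mol, by 0.1 kcal/mol.

With 350 pairs of 307 reactions of this class counted, the same change of medium moves a barrier by 1.4 kcal/mol in the median and a pair's gap by 0.4 kcal/mol, sizes without sign; eight of ten gaps move by 0.7 kcal/mol or less; the order that is called in the gas phase, in 237 pairs, stands in the conductor-like model of acetonitrile in 213, is turned round in none and is too close to call in 24; this pair is one of those counted.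

For a further pair of this class, the gap in the gas phase stands for the gap in the conductor-like model of acetonitrile, give or take 0.7 kcal/mol in eight cases of ten; against a gap's 0.4 kcal/mol, a barrier's own median move is 1.4 kcal/mol: twice as much or more; the 0.7 kcal/mol comes from the spread of the gaps' moves and says nothing of the error of the continuum model.

This pair's own move of the gap, 0.1 kcal/mol, lies within the 0.7 kcal/mol that covers eight cases of ten; the trimethylsiloxy member has the lower barrier in the gas phase and in the conductor-like model of acetonitrile alike: the order holds.

How often such an estimate holds was counted on some computed cases of the class; for further cases it may hold less often.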